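`O=c1o[cH:2][cH:1][cH:4][c:5]1C(F)(F)F.CC(C)(C)[C:8]#[CH:6]>>CC(C)(C)[C:8]1=[CH:6][C@@:5]2(C(F)(F)F)C(=O)O[C@@H:2]1[CH:1]=[CH:4]2`

`O=c1o[cH:2][cH:1][cH:4][c:5]1C(F)(F)F.[CH:6]#[CH:8]>>O=C1O[C@H:2]2[CH:1]=[CH:4][C@:5]1(C(F)(F)F)[CH:6]=[CH:8]2`

As drawn, from left to right, either reaction is a Diels-Alder reaction of a 2-pyrone with an alkyne.

The single change sits on C8 of the alkyne: the tert-butyl member carries a tert-butyl group there, and the hydrogen member carries a hydrogen. The alkyne of the hydrogen member is acetylene. C6, the other alkyne carbon, bears a hydrogen in both reactions. The pyrone is the same molecule in both: a six-membered lactone ring that runs from the carbonyl carbon to the ring oxygen, then through C2, C1, C4 and C5, with a trifluoromethyl group on C5, right beside the carbonyl carbon.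

Two bonds form, C5-C6 and C2-C8, and the drawing breaks none. In the pyrone ring, C5-C4 and C1-C2 each drop to a single bond, and C4-C1 rises to a double bond. The C6-C8 triple bond of the alkyne becomes a double bond. C8 is an atom that gains a bond, so the changed group stands directly on a reacting atom.

Each product is a bridged bicyclic lactone with C2 and C5 as its bridgeheads. Three two-atom bridges join them: the ring oxygen and the carbonyl carbon, C1 and C4 with their double bond, and C6 and C8 with theirs. The trifluoromethyl group stays on C5, and the tert-butyl group or the hydrogen stays on C8, next to C2.

Electronic energy and the gas phase hold for every barrier here; a barrier means, for both members, the height above the separated molecules; which barrier is the lower is said only for gaps over 1.0 kcal/mol; the geometries come from B3LYP-D3(BJ)/def2-SVP for both levels.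

The tert-butyl member comes to a barrier of 29.3 kcal/mol at B3LYP/def2-SVP, the hydrogen member to one of 25.2 kcal/mol; the gap is 4.1 kcal/mol, and the lower barrier is the hydrogen member's.

At B3LYP-D3(BJ)/def2-SVP the barrier is 18.2 kcal/mol for the tert-butyl member and 17.9 kcal/mol for the hydrogen member: the two lie 0.3 kcal/mol apart, too close to call.

The change from B3LYP/def2-SVP to B3LYP-D3(BJ)/def2-SVP moves the tert-butyl member's barrier by -11.1 kcal/mol and the hydrogen member's by -7.3 kcal/mol; the gap, the hydrogen member's barrier less the tert-butyl member's, goes from -4.1 kcal/mol to -0.3 kcal/mol: a move of 3.8 kcal/mol.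

Among 533 counted pairs that 315 reactions of the class form, by size, the median move is 9.3 kcal/mol for a barrier and 0.9 kcal/mol for a gap, and eight gaps of ten move by 2.0 kcal/mol or less; counted over the 329 pairs whose gap is called at B3LYP/def2-SVP: the same order at B3LYP-D3(BJ)/def2-SVP in 238, the other order in 6, too close to call in 85; this pair is among those counted.

For a further pair of this class, the gap at B3LYP-D3(BJ)/def2-SVP is estimated as the gap at B3LYP/def2-SVP, plus or minus 2.0 kcal/mol in eight cases of ten; against a gap's 0.9 kcal/mol, a barrier's own median move is 9.3 kcal/mol: twice as much or more; the 2.0 kcal/mol comes from the spread of the gaps' moves and holds nothing of the error of either level.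

Worked on this pair: a move of 3.8 kcal/mol, beyond the 2.0 kcal/mol that eight of ten keep; the hydrogen member has the lower barrier at B3LYP/def2-SVP; at B3LYP-D3(BJ)/def2-SVP the two are too close to call.

How often such an estimate holds was counted on some computed cases of the class; for further cases it may hold less often.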